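The forecaster thought at once of a group transfer through a ring of six atoms, with a three-membered ring opening onto a carbonyl compound. The structures make that reading easy to follow. Partner A is `C[C:3]1(C)[NH:4][N:8]1[OH:9]`, which bears C3, N4, N8, O9 and H9, and partner B is `[CH2:2]=[O:1]`, which bears O1 and C2. In partner A, C3 carries two methyl groups and sits in a small ring with the two nitrogens N4 and N8, and N8 bears a hydroxyl group made of O9 and H9. In the product `C[C:3](C)([CH2:2][OH:1])[NH:4][N:8]=[O:9]` the small ring is gone. C3-C2 forms, and O1-H9 forms as well. C3-N8 breaks, and O9-H9 breaks too. The six atoms C3, N8, O9, H9, O1 and C2 close the cycle in which all of this happens.

On the barrier, the forecaster reasoned that opening the small ring and making a nitrogen-oxygen double bond should release a good deal of energy, which should pull the barrier down. Against that, the forecaster argued that the carbon end of the breaking ring bond would have to take on carbanion-like character to attack the carbonyl carbon. It reasoned that the two methyl groups would do such character no favours, and it mistakenly held that the lone pair of the neighbouring nitrogen could take up some of the load, though a lone pair is a donor and cannot accept negative charge. The hydroxyl group was thought to be a ready giver of its hydrogen. From these opposing pulls the forecaster concluded that the climb would be neither trivial nor prohibitive.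

On geometry, the forecaster assumed that a carbon-nitrogen single bond breaking in a cyclic transition state of this sort would be stretched clearly beyond its normal length. The hydrogen was expected to lie roughly midway between the two oxygens. The forecaster judged that ring opening and hydrogen transfer would each be about midway, and that the energy released would keep the transition state from coming late.

Now to what the calculation gives. It finds that the path runs in one stage. At the start, the ring bond and the hydroxyl bond are ordinary, with C3-N8 at 1.45 Å at the reactant end of the path and O9-H9 at 0.98 Å. The saddle point shows 2.37 Å for C3-C2 and 1.17 Å for O1-H9 and 1.92 Å for C3-N8 and 1.24 Å for O9-H9 at the transition state. For the bookkeeping of bonds, the bond orders are of Wiberg's kind, in the IAO basis and the charges are IAO charges. By that count, C3-N8 has made 53% of its change in bond order at the transition state, and O1-H9 has made 52% of its change in bond order. For the hydroxyl bond, O9-H9 has made 48% of its change in bond order. The calculation finds that O1-H9, C3-N8 and O9-H9 are about equally far along at the transition state. The new carbon-carbon bond is a separate matter: C3-C2 has made 30% of its change in bond order at the transition state. Over the whole set, the four forming and breaking bonds have made 46% of their change in bond order on average. As for the flow of electrons between the two molecules, partner A has given up 0.11 e of charge at the transition state.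

The energies need a convention: unless something else is named, an energy here is an electronic energy at B3LYP-D3(BJ)/def2-SVP in the gas phase, and a barrier is counted from the separated molecules. Splitting the climb into its parts, the calculation finds that the 57.9 kcal/mol of electronic energy to distort partner A, the 8.4 kcal/mol of electronic energy to distort partner B and the electronic interaction energy of -42.3 kcal/mol between them add up to the barrier of 24.0 kcal/mol in electronic energy above the separated molecules at B3LYP-D3(BJ)/def2-SVP in the gas phase.

That leaves the forecast, item by item. On the ring bond: the blind forecast of 2.10 Å for C3-N8 at the transition state came out 0.18 Å too long. On the hydrogen and its new oxygen: the forecast of 1.30 Å for O1-H9 came out 0.13 Å too long, which counts as a hit. On the place of the transition state along the path: the blind forecast that the transition state would be central holds: this is a central transition state. On the height of the climb: the blind forecast of 28.0 kcal/mol for the barrier in electronic energy above the separated molecules at B3LYP-D3(BJ)/def2-SVP in the gas phase came out 4.0 kcal/mol too high. On the same geometries the more reliable ωB97M-V/def2-TZVP gives this step a barrier of 36.1 kcal/mol.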